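The question is how the two sides of the step `O=C1CC[N+:8](=[CH2:7])[N-:3]1.CN(C)[CH:5]=[CH2:9]>>CN(C)[C@@H:5]1[CH2:7][N:8]2CCC(=O)[N:3]2[CH2:9]1` are built and which bonds change between them.

On the left, N3 carries the formal negative charge and is bonded to the carbonyl carbon and to N8. N8 carries the formal positive charge, a double bond to the methylene carbon C7 and a bond to a ring methylene. In the other molecule, C5 bears the dimethylamino group and one hydrogen and is doubly bonded to C9, a terminal methylene carbon. The molecule `C=[N+]1CCC(=O)[N-]1` is built on a five-membered ring of two nitrogens and three carbons, with an exocyclic methylene; `C=CN(C)C` is an open chain.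

As drawn, from left to right, this step is a 1,3-dipolar cycloaddition of an azomethine imine to an alkene.

The right side is one molecule, `CN(C)[C@@H:5]1[CH2:7][N:8]2CCC(=O)[N:3]2[CH2:9]1`, with no formal charges and two five-membered rings that share a nitrogen-nitrogen bond. Two bonds are new: C7-C5 forms between the exocyclic methylene carbon and the carbon bearing the dimethylamino group, and N3-C9 forms between the negatively charged nitrogen and the terminal carbon. C7-N8 drops to a single bond, and C5-C9 drops to a single bond. C5 now carries hydrogen, the dimethylamino nitrogen, C7 and C9, and is drawn as a stereocentre.

One set of geometries, optimised at B3LYP-D3(BJ)/def2-SVP, serves both levels; all energies are electronic energies in the gas phase; reaction energies are differences between the separate, relaxed molecules of the two sides.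

This step's reaction energy reads -27.2 kcal/mol at B3LYP/def2-SVP and -35.3 kcal/mol at B3LYP-D3(BJ)/def2-SVP: the reaction energy shifts by -8.1 kcal/mol.

In this class, with 238 steps counted, the same change of level shifts the reaction energy by -8.8 kcal/mol in the median, by -10.7 kcal/mol to -7.3 kcal/mol in eight of ten; this step, one of those counted, lies inside that span.

With a further step of this class in hand, the class's rule gives its reaction energy at B3LYP-D3(BJ)/def2-SVP as the one at B3LYP/def2-SVP less 8.8 kcal/mol, usually to within 1.9 kcal/mol, as far as that span reaches from the median; it is the shift's spread that the margin measures: how near either level comes to the true value is another matter.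

Applied to this step, the rule turns -27.2 kcal/mol into -36.0 kcal/mol (less 8.8 kcal/mol); the calculation at B3LYP-D3(BJ)/def2-SVP has -35.3 kcal/mol; 0.7 kcal/mol apart, inside the margin.

How often such an estimate holds was counted on some computed cases of the class; for further cases it may hold less often.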